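`[H]/N=N/[C:8](N)([NH:3]C)[NH:1][CH3:7]`

I read the structure before anything else. The reactant is `[H]/[N:6]=[N:4]/[C:8](N)([NH:3]C)[NH:1]C`. C8 is a saturated carbon with four nitrogens on it. One is an unlabelled amino group. Two are methylamino nitrogens, N1 and N3. The fourth is N4, and N4 is double-bonded to N6, which carries one hydrogen. H3 is bonded to N3. C7 is the methyl carbon on N1. Those are the atoms I watch.

Two channels share this reactant. I take channel 1 first: `[H]/[N:6]=[N:4]/[C:8](N)([NH:3]C)[NH:1]C>>C/[N:3]=[C:8](\N)[N:4]([NH2:6])[NH:1]C`. I count the changes. N6-H3 forms and N4-N1 forms. N3-H3 breaks and N1-C8 breaks. C8-N3 rises to a double bond, and N4-N6 drops to a single bond. In the product N1 is bonded to N4, and the former H3 is bonded to N6. The reacting atoms form a ring of six atoms at the saddle point.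

Channel 2 is a different reaction: `[H]/N=N/[C:8](N)([NH:3]C)[NH:1][CH3:7]>>[H]/N=N/[C:8](N)=[N:1]\[H].C[NH:3][CH3:7]`. Here C7-N3 forms. C7-N1 breaks and N3-C8 breaks. C8-N1 rises to a double bond. In the products C7 is bonded to N3, and N3 belongs to the amine `CNC`. The other product is `[H]/N=C(N)\N=N\[H]`. The reacting atoms form a ring of four atoms at the saddle point. Channel 1 has one molecule on its product side. Channel 2 has two.

I turn to a forecast made from the structures alone. The forecaster reasoned that the lone pairs on the nitrogens would push density into C8. It reasoned that loss of a nitrogen from C8 would be natural in both channels. The forecaster thought that N1 would bring its own lone pair to N4 in channel 1. It judged that N4 would be able to accept N1. The lone pair on N3 and the growing double bond to C8 should help that transition state. The proton transfer from N3 to N6 should be geometrically comfortable. In channel 2 the forecaster pictured a methyl carbon bonded to both N1 and N3 at once. It argued that this would be a bent displacement at saturated carbon, and that it would be costly. The forecaster reasoned that the methyl group would have no lone pair or pi system to bridge. The forecaster expected that channel 1 would have the lower barrier, and it guessed a figure for the gap.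

Energies now: unless something else is named, an energy here is an electronic energy at B3LYP-D3/TZVP in the gas phase, and a barrier is counted from the reactant as the data set optimised it on its own. The energies are the RGD1 data set's own, at B3LYP-D3/TZVP; the set assigned each saddle point to its reaction with a trained classifier and reports no path followed from any of them at a DFT level; bond orders and charges are ours, at B3LYP-D3(BJ)/def2-SVP on the data set's geometries. The blind forecast that channel 1 would have the lower barrier holds: the barrier in electronic energy at B3LYP-D3/TZVP in the gas phase (above the reactant as the data set optimised it on its own) on channel 2, 83.6 kcal/mol, is higher than that on channel 1, 52.0 kcal/mol. As to the size of the separation, the blind forecast of 20.0 kcal/mol for the gap by which channel 1 would lie below the other, both barriers taken in electronic energy at B3LYP-D3/TZVP in the gas phase (above the reactant as the data set optimised it on its own), came out 11.6 kcal/mol too small.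

I commit to the comparison: channel 1 has the lower barrier of the two channels told here, and the barrier in electronic energy at B3LYP-D3/TZVP in the gas phase (above the reactant as the data set optimised it on its own) of channel 2 lies 31.6 kcal/mol above that of channel 1.

Next I want each saddle point itself. For how far each bond has come, I need one definition: by bond order is meant the Wiberg bond order in the IAO basis, by charge the IAO charge, at B3LYP-D3(BJ)/def2-SVP on the data set's geometries. Channel 1 comes first. Its ring of six atoms has 1.08 Å for N6-H3 and 2.10 Å for N4-N1 and 1.68 Å for N3-H3 and 1.73 Å for N1-C8 at the transition state of channel 1. I start with the two bonds to H3. N3-H3 and N6-H3 are about equally far along at the transition state of channel 1. I check them against the bonds between heavy atoms. At the transition state of channel 1, N6-H3 is further along than N4-N1, and N3-H3 is further along than N1-C8 at the transition state of channel 1.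

Channel 2 now. Its ring of four atoms has 2.05 Å for C7-N3 and 2.26 Å for C7-N1 and 1.55 Å for N3-C8 at the transition state of channel 2. I hold the two bonds at C7 against N3-C8. At the transition state of channel 2, N3-C8 is less advanced than C7-N3, and at the transition state of channel 2, N3-C8 is less advanced than C7-N1.

I place each saddle point between its two sides. The transition state of channel 1 is central, and the transition state of channel 2 is early. What about the charge on the carbon that both channels share? The charge on C8 at the transition state of channel 1, 0.40 e, and that at the transition state of channel 2, 0.41 e, are about the same.

That leaves the product sides. The reaction energy in electronic energy at B3LYP-D3/TZVP in the gas phase (between the molecules of the two sides, each as the data set optimised it on its own) on channel 2, 12.8 kcal/mol, is higher than that on channel 1, 1.2 kcal/mol.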